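In `C/[CH:5]=[CH:9]/[CH2:7]C` the double bond C5-C9 carries a methyl group on C5, and C9 is joined to C7, a methylene carbon that bears a second methyl group and the hydrogen H7. The partner `[NH:6]=[CH2:2]` is a methylene end, C2, doubly bonded to a nitrogen, N6, that holds one hydrogen.

Which bonds must change to reach `C[CH:5]([CH2:2][NH2:6])/[CH:9]=[CH:7]\C`? The new bonds are C5-C2 and N6-H7. C7-H7 breaks. C5-C9 drops to a single bond, C9-C7 rises to a double bond, and C2-N6 drops to a single bond. The product is an open chain with an aminomethyl group on C5.

What shape does the saddle point take? There the reacting atoms C5, C9, C7, H7, N6 and C2 form a ring of six atoms. This geometry, like those of the minima on both sides, was optimised at B3LYP-D3(BJ)/def2-SVP in the gas phase; each other level enters as a single point on these structures.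

How is the height of the barrier counted? Throughout, energies are given in electronic energy at B3LYP-D3(BJ)/def2-SVP in the gas phase, unless something else is named, and a barrier is counted from the separated molecules.

What does going to another level do to this barrier? For one of them, in electronic energy in the gas phase, the change from B3LYP-D3(BJ)/def2-SVP to M06-2X/def2-TZVP//B3LYP-D3(BJ)/def2-SVP raises the barrier, counted from the separated molecules, by 6.8 kcal/mol.

And for the remaining level? Here, in electronic energy in the gas phase, the change from B3LYP-D3(BJ)/def2-SVP to ωB97M-V/def2-TZVP//B3LYP-D3(BJ)/def2-SVP raises the barrier, counted from the separated molecules, by 8.8 kcal/mol.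

How high, then, is the barrier itself at each level in turn? At the geometry's own level the calculation gives a barrier in electronic energy above the separated molecules at B3LYP-D3(BJ)/def2-SVP in the gas phase that comes to 23.2 kcal/mol.

The next single point yields a barrier in electronic energy above the separated molecules at M06-2X/def2-TZVP//B3LYP-D3(BJ)/def2-SVP in the gas phase that comes to 30.0 kcal/mol.

The remaining single point comes out with a barrier in electronic energy above the separated molecules at ωB97M-V/def2-TZVP//B3LYP-D3(BJ)/def2-SVP in the gas phase that comes to 32.0 kcal/mol.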